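The 3-nitrophenyl member: `C/[N:5]=[CH:6]/[CH:3]=[C:7](/c1cccc([N+](=O)[O-])c1)[CH3:9]>>C[NH:5]/[CH:6]=[CH:3]\[C:7](c1cccc([N+](=O)[O-])c1)=[CH2:9]`. The cyano member: `C/[N:5]=[CH:6]/[CH:3]=[C:7](/C#N)[CH3:9]>>C[NH:5]/[CH:6]=[CH:3]\[C:7](C#N)=[CH2:9]`. Read from left to right, both reactions drawn here are of one class: each is a [1,5] sigmatropic shift of hydrogen from a methyl group, cis to the imine carbon and facing the lone pair of nitrogen, to the nitrogen of a 1-azadiene, giving a dienamine.

Both reactions share one reacting skeleton. In the 3-nitrophenyl member and the cyano member alike, the reactant is a conjugated imine: a methyl group sits on nitrogen N5, N5 is double-bonded to C6, C6 is joined to C3 by a single bond, and C3 is double-bonded to C7. C7 carries the methyl carbon C9, which holds the migrating hydrogen H9. In each reaction one bond forms and one breaks: H9-N5 forms and H9-C9 breaks. In the same step C9-C7 rises to a double bond, C3-C6 rises to a double bond, C7-C3 drops to a single bond, and C6-N5 drops to a single bond. The one group that is changed is the third substituent on C7. In the 3-nitrophenyl member it is a benzene ring, bonded to C7 through one ring carbon, with a nitro group at the meta position; in the cyano member it is a cyano group, bonded to C7 through its carbon. C7 is bonded directly to C9, the atom that H9 leaves, and the bond from C7 to the group is drawn single on both sides. Each product is a dienamine: N5 bears the former H9 and its methyl group, and C9 is a terminal methylene carbon on C7, which keeps the changed group.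

Electronic energy and the gas phase apply to every barrier here; a barrier means, for both members, the height above the reactant at its lowest located minimum; two barriers that lie 1.0 kcal/mol or less apart count as too close to call; the energies at both levels rest on the geometries optimised at B3LYP-D3(BJ)/def2-SVP. At M06-2X/def2-TZVP the calculation gives 26.9 kcal/mol for the 3-nitrophenyl member and 30.7 kcal/mol for the cyano member, a gap of 3.8 kcal/mol with the 3-nitrophenyl member as the lower. The barriers at ωB97M-V/def2-TZVP are 27.4 kcal/mol for the 3-nitrophenyl member and 31.2 kcal/mol for the cyano member: the two lie 3.8 kcal/mol apart, and the 3-nitrophenyl member has the lower barrier. Set against M06-2X/def2-TZVP, ωB97M-V/def2-TZVP moves the 3-nitrophenyl member's barrier by +0.5 kcal/mol and the cyano member's by +0.5 kcal/mol: taken as the cyano member's barrier less the 3-nitrophenyl member's, the gap is +3.8 kcal/mol before the change and after, the same to the tenth. For the 163 pairs counted in this class, which 135 reactions make up, barriers move by 0.5 kcal/mol in the median, gaps by 0.2 kcal/mol, each taken without its sign; in eight of ten pairs the gap moves by 0.5 kcal/mol at most; of the 95 pairs with a called gap at M06-2X/def2-TZVP the order is the same at ωB97M-V/def2-TZVP for 90, the other way round for none and too close to call for 5; this pair is one of those counted. For a further pair of this class, the estimate of the gap at ωB97M-V/def2-TZVP is the gap at M06-2X/def2-TZVP, to within 0.5 kcal/mol in eight cases of ten; a single barrier is another matter: its median move, 0.5 kcal/mol, is at least twice the gap's, 0.2 kcal/mol; the 0.5 kcal/mol comes from the spread of the gaps' moves and says nothing of the error of either level. Worked on this pair: a move of 0.0 kcal/mol, within the allowance of 0.5 kcal/mol; the order of the two holds, with the 3-nitrophenyl member the lower at M06-2X/def2-TZVP as at ωB97M-V/def2-TZVP.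

How often such an estimate holds was counted on some computed cases of the class; for further cases it may hold less often.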